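In `c1coc([C@H:1]2[CH:9]=[CH:5][O:6]2)n1>>c1coc(/[CH:1]=[CH:9]\[CH:5]=[O:6])n1`, an oxazole ring sits on the reacting carbon C1, attached through the ring carbon that lies between its oxygen and its nitrogen. The step drawn here, read from left to right, is a four-electron ring opening of a 2H-oxete. The reactant is a four-membered ring of C1, C9, C5 and O6, with a double bond between C9 and C5. C1 is a stereocentre and carries one hydrogen beside the oxazole; C9 and C5 carry one hydrogen each, and O6 is joined to both C1 and C5. O6-C1 breaks. O6-C5 rises to a double bond, C9-C1 rises to a double bond, and C5-C9 drops to a single bond. The product is an open-chain aldehyde, with C5 as the carbonyl carbon and O6 as its oxygen. Across the C9-C1 double bond, the oxazole ring on C1 and the aldehyde group on C9 stand cis. As its zero a barrier has the reactant at its lowest located minimum; the structures are the gas-phase ones throughout, and a solvent model is laid on them in single-point calculations; the level is B3LYP-D3(BJ)/def2-SVP throughout, and the kind of energy is electronic. In the gas phase this step's barrier is 23.3 kcal/mol; in a conductor-like polarizable continuum model of toluene it is 22.6 kcal/mol; that makes a shift of -0.7 kcal/mol. Taking the 318 counted steps of the class together, the median of the shifts is -0.9 kcal/mol, and -1.3 kcal/mol to -0.4 kcal/mol is the span of eight in ten; this step is one of the counted; it lies within that span. Where a further step of this class comes in, take 0.9 kcal/mol off its barrier in the gas phase to estimate the one in the conductor-like model of toluene; that estimate has a margin of 0.5 kcal/mol, the farthest that the span runs from its median; the margin takes up the spread of the shift: how near a continuum model comes to a real solvent is another matter; more than half of the median shift is margin here (0.5 kcal/mol of 0.9 kcal/mol): the direction carries to a further step, the size much less so. For the step at hand, 23.3 kcal/mol less 0.9 kcal/mol gives 22.4 kcal/mol, and the calculation in the conductor-like model of toluene has 22.6 kcal/mol; the two lie 0.2 kcal/mol apart, inside the margin; without the 0.9 kcal/mol of the rule the gap is 0.7 kcal/mol.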